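`CN(C)C(=O)[C:3]1=[N:5][C@@H:7](C)[CH2:1]1`

The case concerns one position, C3 of a four-membered ring, and six groups tried there: dimethylcarbamoyl, pentafluorophenyl, trimethylsilyl, bromo, acetyl and methoxycarbonyl. C3 carries the double bond to N5 in every member. N5 is joined to C7, C7 bears a methyl group and is joined to the methylene carbon C1, and C1 is bonded to C3. The dimethylcarbamoyl member `C[C@H]1CC(C(=O)N(C)C)=N1` serves as the example, and its labelled reaction runs `CN(C)C(=O)[C:3]1=[N:5][C@@H:7](C)[CH2:1]1>>CN(C)C(=O)[C:3](=[CH2:1])/[N:5]=[CH:7]/C`.

All six members undergo the same change, an opening of the ring to an open chain. C1-C7 breaks. C1-C3 rises to a double bond, N5-C7 rises to a double bond, and C3-N5 drops to a single bond. No new bond appears between atoms that were apart in the ring, and the methyl group stays on C7. The varied group stands on C3, which is bonded to C1, one end of the breaking bond, and has no bond to C7, the other end.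

As drawn, the six can be grouped by the atom that joins the group to C3. In the dimethylcarbamoyl, acetyl and methoxycarbonyl members that atom is a carbonyl carbon, which bears a nitrogen, a carbon and an oxygen respectively on its other side. In the pentafluorophenyl member it is a carbon of a six-membered ring with five fluorine atoms. In the trimethylsilyl member it is silicon, and in the bromo member the bromine atom is the whole group.

Two questions are open. How high is the barrier to this ring opening for each group, and do the three carbonyl members stand together? And which other quantity, if any, changes from member to member along with that barrier?

Barriers are counted from the reactant at its lowest located minimum; unless something else is named they are given in electronic energy, in the gas phase, at ωB97M-V/def2-TZVP//B3LYP-D3(BJ)/def2-SVP. Setting neighbours side by side, the barrier in electronic energy above the reactant at its lowest located minimum at ωB97M-V/def2-TZVP//B3LYP-D3(BJ)/def2-SVP in the gas phase for the dimethylcarbamoyl member, 34.5 kcal/mol, and that for the pentafluorophenyl member, 35.0 kcal/mol, are about the same. The silicon and bromine cases form a second pair: the barrier in electronic energy above the reactant at its lowest located minimum at ωB97M-V/def2-TZVP//B3LYP-D3(BJ)/def2-SVP in the gas phase for the bromo member, 35.6 kcal/mol, is higher than that for the trimethylsilyl member, 34.2 kcal/mol. The remaining two carbonyl groups complete the set: the barrier in electronic energy above the reactant at its lowest located minimum at ωB97M-V/def2-TZVP//B3LYP-D3(BJ)/def2-SVP in the gas phase for the acetyl member, 33.9 kcal/mol, and that for the methoxycarbonyl member, 33.6 kcal/mol, are about the same. The six values lie within a range of 2.0 kcal/mol between the lowest and the highest value of the barrier in electronic energy above the reactant at its lowest located minimum at ωB97M-V/def2-TZVP//B3LYP-D3(BJ)/def2-SVP in the gas phase in the series.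

One candidate to set beside these barriers is the balance between ring and open chain. Ring opening comes with a reaction energy for the dimethylcarbamoyl member of -2.2 kcal/mol in electronic energy between the separate, relaxed molecules of the two sides at ωB97M-V/def2-TZVP//B3LYP-D3(BJ)/def2-SVP in the gas phase and with a reaction energy for the pentafluorophenyl member of -2.2 kcal/mol in electronic energy between the separate, relaxed molecules of the two sides at ωB97M-V/def2-TZVP//B3LYP-D3(BJ)/def2-SVP in the gas phase. The silicon and bromine cases carry a reaction energy for the trimethylsilyl member of -5.8 kcal/mol in electronic energy between the separate, relaxed molecules of the two sides at ωB97M-V/def2-TZVP//B3LYP-D3(BJ)/def2-SVP in the gas phase and a reaction energy for the bromo member of -3.1 kcal/mol in electronic energy between the separate, relaxed molecules of the two sides at ωB97M-V/def2-TZVP//B3LYP-D3(BJ)/def2-SVP in the gas phase. The remaining pair of carbonyl groups brings a reaction energy for the acetyl member of -3.8 kcal/mol in electronic energy between the separate, relaxed molecules of the two sides at ωB97M-V/def2-TZVP//B3LYP-D3(BJ)/def2-SVP in the gas phase and a reaction energy for the methoxycarbonyl member of -4.9 kcal/mol in electronic energy between the separate, relaxed molecules of the two sides at ωB97M-V/def2-TZVP//B3LYP-D3(BJ)/def2-SVP in the gas phase.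

The next candidate lies in the saddle point itself. For the state of the bonds along the path, bond orders are Wiberg bond orders in the IAO basis and charges are IAO charges, at B3LYP-D3(BJ)/def2-SVP. Where on the path does the saddle point stand? In the calculation, the transition state is central in all six members. What distance separates the two atoms of the breaking bond there? The optimised structures show C1-C7 measuring 2.11 Å at the transition state of the dimethylcarbamoyl member, C1-C7 measuring 2.11 Å at the transition state of the pentafluorophenyl member and C1-C7 measuring 2.09 Å at the transition state of the trimethylsilyl member. Next come C1-C7 measuring 2.14 Å at the transition state of the bromo member, C1-C7 measuring 2.11 Å at the transition state of the acetyl member and C1-C7 measuring 2.10 Å at the transition state of the methoxycarbonyl member.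

The same bond can also be followed through its bond order. Here C1-C7 has made 45% of its change in bond order at the transition state of the dimethylcarbamoyl member, and C1-C7 has made 45% of its change in bond order at the transition state of the pentafluorophenyl member. Likewise C1-C7 has made 42% of its change in bond order at the transition state of the trimethylsilyl member, and C1-C7 has made 47% of its change in bond order at the transition state of the bromo member. For the last pair, C1-C7 has made 44% of its change in bond order at the transition state of the acetyl member, and C1-C7 has made 44% of its change in bond order at the transition state of the methoxycarbonyl member.

The final quantity sits on the varied position itself, in the closed ring. What charge does C3 carry with each group in place? The three carbonyl members carry a charge of 0.13 e on C3 at the reactant end of the path for the dimethylcarbamoyl member, a charge of 0.11 e on C3 at the reactant end of the path for the acetyl member and a charge of 0.11 e on C3 at the reactant end of the path for the methoxycarbonyl member. The other three carry a charge of 0.15 e on C3 at the reactant end of the path for the pentafluorophenyl member, a charge of -0.12 e on C3 at the reactant end of the path for the trimethylsilyl member and a charge of 0.09 e on C3 at the reactant end of the path for the bromo member. Does the barrier move with this charge? Across the series the barrier in electronic energy above the reactant at its lowest located minimum at ωB97M-V/def2-TZVP//B3LYP-D3(BJ)/def2-SVP in the gas phase shows no usable straight-line relation with the charge on C3 at the reactant end of the path.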